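Look at the two molecules as drawn before you think about any energy. The first is `CO[c:6]1[cH:9][cH:8]o[cH:4]1`, a five-membered ring holding one oxygen atom. A methoxy group sits on C6, and C4, the neighbour of C6, is bonded to the ring oxygen. C8, on the other side of that oxygen, carries only hydrogen, as does C9. The second molecule is `FC(F)(F)[CH:7]=[O:3]`, where the trifluoromethyl group sits directly on the carbonyl carbon C7, and C7 is doubly bonded to O3.

What has to happen to reach `CO[C:6]1=[CH:9][C@H:8]2O[C@@H:4]1[O:3][C@@H:7]2C(F)(F)F`? C8-C7 forms and C4-O3 forms. In the drawing C9-C6 rises to a double bond, while C8-C9, C6-C4 and C7-O3 each drop to a single bond. The reacting atoms form a ring of six atoms at the transition state, and its shape is exo.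

Now the questions you need to ask. How high is the barrier of this step? Is there just one number that answers that? What does the number become when the same geometries are handed to another level of theory, or placed in a medium?

You need a convention here: what follows is electronic energy at ωB97M-V/def2-TZVP on geometries from B3LYP-D3(BJ)/def2-SVP in the gas phase wherever nothing else is named, with each barrier counted from the separated molecules.

On that footing the step has a barrier in electronic energy above the separated molecules at ωB97M-V/def2-TZVP//B3LYP-D3(BJ)/def2-SVP in the gas phase that comes to 15.6 kcal/mol.

What do the other levels make of the same saddle point? Side by side, the barrier in electronic energy above the separated molecules in the gas phase, always with the saddle point and the minima on both sides as optimised at B3LYP-D3(BJ)/def2-SVP, comes to 13.1 kcal/mol at B3LYP-D3(BJ)/def2-SVP, 17.8 kcal/mol at B3LYP/6-31G(d), 12.6 kcal/mol at M06-2X/6-31G(d), 18.4 kcal/mol at ωB97X-D/def2-TZVP and 15.6 kcal/mol at ωB97M-V/def2-TZVP.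

Take each against the geometry's own level. In electronic energy in the gas phase, the change from B3LYP-D3(BJ)/def2-SVP to B3LYP/6-31G(d)//B3LYP-D3(BJ)/def2-SVP raises the barrier, counted from the separated molecules, by 4.7 kcal/mol. In electronic energy in the gas phase, the change from B3LYP-D3(BJ)/def2-SVP to M06-2X/6-31G(d)//B3LYP-D3(BJ)/def2-SVP moves the barrier, counted from the separated molecules, by 0.4 kcal/mol, which counts as about the same. In electronic energy in the gas phase, the change from B3LYP-D3(BJ)/def2-SVP to ωB97X-D/def2-TZVP//B3LYP-D3(BJ)/def2-SVP raises the barrier, counted from the separated molecules, by 5.3 kcal/mol.

And the medium? Start with toluene: going from the gas phase to a conductor-like polarizable continuum model of toluene at B3LYP-D3(BJ)/def2-SVP, in electronic energy, moves the barrier, counted from the separated molecules, by 0.7 kcal/mol, which counts as about the same. With the other model, going from the gas phase to the SMD (solvation model based on density) continuum model of toluene at B3LYP-D3(BJ)/def2-SVP, in electronic energy, moves the barrier, counted from the separated molecules, by 1.0 kcal/mol, which counts as about the same.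

Then acetonitrile: going from the gas phase to a conductor-like polarizable continuum model of acetonitrile at B3LYP-D3(BJ)/def2-SVP, in electronic energy, lowers the barrier, counted from the separated molecules, by 1.2 kcal/mol. Finally, going from the gas phase to the SMD (solvation model based on density) continuum model of acetonitrile at B3LYP-D3(BJ)/def2-SVP, in electronic energy, lowers the barrier, counted from the separated molecules, by 1.8 kcal/mol.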